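Let's put the step on the board: `[CH:8]#[N+:5][S-:6].c1coc([C:1]2=[CH:2]CCC2)n1>>c1coc([C@@:1]23CCC[C@@H:2]2[S:6][N:5]=[CH:8]3)n1`. On the left, C8 carries one hydrogen and is triply bonded to N5. N5 carries the formal positive charge, and S6 at the end of the chain carries the formal negative charge. In the other reactant, C1 and C2 are the two carbons of the double bond in a cyclopentene ring. C1 bears the oxazole ring, joined through the ring carbon that stands between oxygen and nitrogen, and C2 bears one hydrogen. So the two alkene carbons are unlike as drawn.

The step drawn here, read from left to right, is a 1,3-dipolar cycloaddition of a nitrile sulfide to an alkene.

In the drawing, C8-C1 forms, S6-C2 forms, C8-N5 drops to a double bond and C1-C2 drops to a single bond. The product has a new five-membered ring fused to the old one, with the oxazole ring on a carbon at the fusion.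

How high does the saddle point stand above the separated molecules? And how far does that number differ from level to level? We leave both open until the numbers are up.

The saddle point and the minima on both sides are optimised at B3LYP-D3(BJ)/def2-SVP, and every other level here is a single point on those geometries. The level is B3LYP-D3(BJ)/def2-SVP in the gas phase and the energies are given in electronic energy, unless something else is named; a barrier is counted from the separated molecules. For this saddle point the calculation finds a barrier in electronic energy above the separated molecules at B3LYP-D3(BJ)/def2-SVP in the gas phase that comes to 3.6 kcal/mol.

Now we go through the other levels, one name after another. The board opens with a barrier in electronic energy above the separated molecules at PBE0-D3(BJ)/def2-SVP//B3LYP-D3(BJ)/def2-SVP in the gas phase that comes to 2.5 kcal/mol. Beside it we write a barrier in electronic energy above the separated molecules at M06-2X/6-311+G(d,p)//B3LYP-D3(BJ)/def2-SVP in the gas phase that comes to 6.8 kcal/mol. Under that goes a barrier in electronic energy above the separated molecules at M06-2X/def2-TZVP//B3LYP-D3(BJ)/def2-SVP in the gas phase that comes to 8.9 kcal/mol. The last line is a barrier in electronic energy above the separated molecules at ωB97M-V/def2-TZVP//B3LYP-D3(BJ)/def2-SVP in the gas phase that comes to 7.3 kcal/mol.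

Now the whole step, from the molecules on the left to the product on the right. The calculation starts us with a reaction energy in electronic energy between the separate, relaxed molecules of the two sides at B3LYP-D3(BJ)/def2-SVP in the gas phase that comes to -42.7 kcal/mol. Next we write a reaction energy in electronic energy between the separate, relaxed molecules of the two sides at PBE0-D3(BJ)/def2-SVP//B3LYP-D3(BJ)/def2-SVP in the gas phase that comes to -51.6 kcal/mol. Then comes a reaction energy in electronic energy between the separate, relaxed molecules of the two sides at M06-2X/6-311+G(d,p)//B3LYP-D3(BJ)/def2-SVP in the gas phase that comes to -47.0 kcal/mol. Beside that stands a reaction energy in electronic energy between the separate, relaxed molecules of the two sides at M06-2X/def2-TZVP//B3LYP-D3(BJ)/def2-SVP in the gas phase that comes to -44.9 kcal/mol. The column closes with a reaction energy in electronic energy between the separate, relaxed molecules of the two sides at ωB97M-V/def2-TZVP//B3LYP-D3(BJ)/def2-SVP in the gas phase that comes to -50.9 kcal/mol.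

Back to the saddle point. How far does each of these single-point barriers stand from the barrier at the geometry's own level? In the order of the board, set against B3LYP-D3(BJ)/def2-SVP, M06-2X/6-311+G(d,p)//B3LYP-D3(BJ)/def2-SVP raises the barrier, counted from the separated molecules, by 3.2 kcal/mol, both in electronic energy in the gas phase. On the next line, set against B3LYP-D3(BJ)/def2-SVP, M06-2X/def2-TZVP//B3LYP-D3(BJ)/def2-SVP raises the barrier, counted from the separated molecules, by 5.3 kcal/mol, both in electronic energy in the gas phase. And on the last line, set against B3LYP-D3(BJ)/def2-SVP, ωB97M-V/def2-TZVP//B3LYP-D3(BJ)/def2-SVP raises the barrier, counted from the separated molecules, by 3.8 kcal/mol, both in electronic energy in the gas phase.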